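`Br[C:7]([CH:1]=[C:5]=[O:6])=[O:2].C[C:10]#[CH:9]>>C[c:10]1[o:2][c:7](Br)[cH:1][c:5](=[O:6])[cH:9]1`

`Br[C:7]([CH:1]=[C:5]=[O:6])=[O:2].CO[C:10]#[CH:9]>>CO[c:10]1[o:2][c:7](Br)[cH:1][c:5](=[O:6])[cH:9]1`

As drawn, from left to right, either reaction is a [4+2] cycloaddition of an alpha-oxoketene with an alkyne to a 4H-pyran-4-one.

One group on C10 is the whole change between the two reactions: the methyl member has a methyl group there, and the methoxy member has a methoxy group, joined to C10 through its oxygen. The alpha-oxoketene partner is the same in both. Its C1 carries a hydrogen and stands between the ketene carbon C5, double-bonded to O6, and the acyl carbon C7, which carries a bromine and the carbonyl oxygen O2. The other partner is a terminal alkyne, with a hydrogen on C9 and the varied group on C10. Two bonds form: O2-C10, at the carbon that bears the varied group, and C5-C9, at its neighbour. None is drawn as breaking. O2-C7 drops to a single bond, C7-C1 rises to a double bond, C1-C5 drops to a single bond, and C10-C9 drops from a triple to a double bond. Each product is a six-membered ring with one oxygen in it. O2 is that ring oxygen, flanked by C7 with its bromine and C10 with the varied group, and O6 stays on C5 as a carbonyl oxygen, across the ring from O2.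

Electronic energy and the gas phase hold for every barrier here; which barrier is the lower is said only for gaps over 1.0 kcal/mol; both members' barriers are counted from the separated molecules; both levels are asked on one set of geometries, optimised at B3LYP-D3(BJ)/def2-SVP.

The methyl member comes to a barrier of 20.4 kcal/mol at M06-2X/def2-TZVP, the methoxy member to one of 8.2 kcal/mol: the methoxy member has the lower one, by 12.2 kcal/mol.

At ωB97M-V/def2-TZVP, the methyl member has a barrier of 19.9 kcal/mol and the methoxy member one of 8.0 kcal/mol; the gap is 11.9 kcal/mol, and the lower barrier is the methoxy member's.

The methyl member's barrier moves by -0.5 kcal/mol from M06-2X/def2-TZVP to ωB97M-V/def2-TZVP, the methoxy member's by -0.2 kcal/mol: the gap (the methoxy member's barrier less the methyl member's) goes from -12.2 kcal/mol to -11.9 kcal/mol and so moves by 0.3 kcal/mol.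

Taking the counted pairs of the class together, 333 pairs of 229 reactions, a barrier's move has a median size of 0.9 kcal/mol, a gap's move one of 0.3 kcal/mol, and eight of ten gaps move by no more than 0.5 kcal/mol; the order that is called at M06-2X/def2-TZVP, in 231 pairs, stands at ωB97M-V/def2-TZVP in 212, is turned round in none and is too close to call in 19; this pair is one of those counted.

With a further pair of the class in view, carry the gap over from M06-2X/def2-TZVP to ωB97M-V/def2-TZVP unchanged and allow 0.5 kcal/mol, which covers eight cases of ten; the barriers themselves move at least twice as far: 0.9 kcal/mol in the median against 0.3 kcal/mol; what is counted is how the change of level carries through a pair, not the error of either level.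

Here the gap moves by 0.3 kcal/mol and so lies within the 0.5 kcal/mol that eight of ten keep; the pair's order holds: the methoxy member has the lower barrier at M06-2X/def2-TZVP and at ωB97M-V/def2-TZVP.

How often such an estimate holds was counted on some computed cases of the class; for further cases it may hold less often.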